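Two bonds have to be made in `COC(=O)[c:6]1[n:10][cH:1][cH:11][n:9][n:7]1.C[C:2]([N+](=O)[O-])=[CH2:3]>>COC(=O)[C@:6]12[N:10]=[CH:1][C@H:11]([N:9]=[N:7]1)[C@@:2](C)([N+](=O)[O-])[CH2:3]2`, C6-C3 and C11-C2, and the drawing marks none as broken. The step drawn here, read from left to right, is a Diels-Alder reaction of an azine with an alkene. Nothing here is to be taken on trust, so start with what the drawing itself allows. The azine `COC(=O)[c:6]1[n:10][cH:1][cH:11][n:9][n:7]1` is a six-membered ring holding three nitrogens and three carbons. Read around it, the ring runs C6, N7, N9, C11, C1, N10 and back to C6. The ester group stands on C6, and C11 and C1 each carry a hydrogen. The alkene `[CH2:3]=[C:2](C)[N+](=O)[O-]` has a methylene end, C3, and a second carbon, C2, which bears the methyl group and the nitro group. The drawing pairs C6 with C3 and C11 with C2, so the carbon with the nitro group ends up on C11 and the methylene end on the carbon with the ester group. In `COC(=O)[C@:6]12[CH2:3][C@:2](C)([N+](=O)[O-])[C@H:11]([CH:1]=[N:10]1)[N:9]=[N:7]2` three bridges of two atoms each join C6 to C11: N7 and N9, N10 and C1, C3 and C2.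

Any claim about a bond needs a yardstick, and here by bond order is meant the Wiberg bond order in the IAO basis. Against the drawing, N7-N9 rises to a double bond and N10-C1 rises to a double bond. C3-C2 drops to a single bond. C6-N7, C6-N10, N9-C11 and C1-C11 each drop to a single bond.

One convention has to be settled: what follows is electronic energy at B3LYP-D3(BJ)/def2-SVP in the gas phase wherever nothing else is named, with each barrier counted from the complex of the two partners. How far apart are C6 and C3, and C11 and C2, in mid-stretch? At 51% of the stretch of the path in which the bonds change the electronic energy at B3LYP-D3(BJ)/def2-SVP in the gas phase is 24.2 kcal/mol above the complex of the two partners, with C6-C3 at 2.07 Å (bond order 0.42), C11-C2 at 2.18 Å (0.35). Where does the transition state lie? The transition state lies at 52% of the stretch of the path in which the bonds change. How high does it stand? The computed height is a 24.3 kcal/mol barrier in electronic energy above the complex of the two partners at B3LYP-D3(BJ)/def2-SVP in the gas phase. Beside it stands a 25.8 kcal/mol barrier in electronic energy above the complex of the two partners at ωB97M-V/def2-TZVP//B3LYP-D3(BJ)/def2-SVP in the gas phase. And by bond order, how far have the two forming bonds come at that transition state? The two forming bonds have made 43% of their change in bond order at the transition state, on average: by that measure (under 40% early, over 60% late) it is central; where it lies on the way, in per cent of the stretch, is another measure. The path has a single stage.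

Beyond the transition state, how long are C6-C3 and C11-C2, and what is the energy? At 97% of the stretch of the path in which the bonds change the electronic energy at B3LYP-D3(BJ)/def2-SVP in the gas phase is 0.6 kcal/mol below the complex of the two partners, with C6-C3 at 1.62 Å (bond order 0.90), C11-C2 at 1.68 Å (0.86). At 97% of that stretch the path is not yet at its end: the energy there lies 5.8 kcal/mol above the minimum at the product end of the path. The calculation finds a reaction energy in electronic energy between the minima at the two ends of the path at B3LYP-D3(BJ)/def2-SVP in the gas phase that comes to -6.4 kcal/mol. For steps of this kind the more reliable ωB97M-V/def2-TZVP puts the reaction energy about 6 kcal/mol lower than B3LYP-D3(BJ)/def2-SVP does, which would make it about -12 kcal/mol for this step.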